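Two new bonds are needed in `C[C:4](F)=[C:1]=O.COC(=O)OC[CH:8]=[O:5]>>COC(=O)OC[C@H:8]1[C@:4](C)(F)[C:1](=O)[O:5]1`: C4-C8 and C1-O5. What happens to the bonds already there? Nothing breaks outright: C4-C1 drops to a single bond, and C8-O5 drops to a single bond. So you are looking at four bonds among four atoms, and those four atoms are what you keep in your head.

Take the partners one at a time. On one side you have the ketene `C[C:4](F)=[C:1]=O`. Its C1 carries two double bonds, one to C4 and one to an unlabelled oxygen, and C4 bears a methyl group and a fluorine. On the other side stands the aldehyde `COC(=O)OC[CH:8]=[O:5]`. Its C8 is double-bonded to O5, carries one hydrogen, and is joined through a methylene group to an oxygen of the methyl carbonate group. What does that carbonate do in this step? As drawn, none of its bonds changes, and it simply rides along on C8. No atom carries a formal charge in either partner.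

Now connect the atoms. Which end goes where? C4 bonds to C8, so carbon meets carbon. C1 bonds to O5, so carbon meets oxygen. The unlabelled oxygen stays on C1 and is the carbonyl oxygen of the product, `COC(=O)OC[C@@H:8]1[O:5][C:1](=O)[C@@:4]1(C)F`. Count around the ring of that product and you pass three carbons and one oxygen: it is four-membered. Every bond of that ring is one of the four we began with, and each is drawn single. In the drawn product C4 holds the methyl group and the fluorine, C8 holds the hydrogen and the carbonate chain, and each of the two is a stereocentre.

How high is the barrier to all of this?

Energies are electronic, at B3LYP-D3(BJ)/def2-SVP; the barrier is counted from the complex of the two partners; each number in a solvent rests on single points at the gas-phase geometries and is set against the gas phase; 0.5 kcal/mol or less counts as about the same. The calculation gives this step a barrier of 21.1 kcal/mol in the gas phase. Acetonitrile lowers the barrier by 0.1 kcal/mol in the conductor-like model and raises it by 0.1 kcal/mol in SMD: both count as about the same as in the gas phase. Toluene lowers the barrier by 0.1 kcal/mol in the conductor-like model and raises it by 0.2 kcal/mol in SMD: both count as about the same as in the gas phase. Between the two solvents in the conductor-like model the barrier differs by 0.0 kcal/mol, which counts as about the same. Charges are IAO charges. The labelled atoms are C1, the carbonyl carbon of the ketene, C4, the ketene carbon with the methyl group and the fluorine, C8, the aldehyde carbon, and O5, the aldehyde oxygen; at them C4-C8 forms, C1-O5 forms, C4-C1 drops to a single bond and C8-O5 drops to a single bond. At the transition state the labelled atoms bear about as much charge, signs aside, as at the reactant end of the path. Of every 100 steps computed alike whose labelled atoms bear about as much charge, signs aside, at the transition state, acetonitrile in the conductor-like model lowers the barrier in 51, leaves it about the same in 33 and raises it in 16: this step is one of the 33 with about the same barrier; in SMD acetonitrile leaves this step's barrier about the same.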